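Which bonds change in `CC(O)(C[CH:2](C)O)[C:6](=O)[OH:8]>>CC1(O)C[C:2](C)(O)[C:6]1=O.[OH2:8]`, what barrier does the calculation give for that change, and what allowance does it leave for a next step of the same kind? C2-C6 and O8-H2 have to be made, and C2-H2 and C6-O8 have to be broken. This step is classed by the bonds that change in it: a carbon-carbon bond forms, a hydrogen-oxygen bond forms, a carbon-hydrogen bond breaks and a carbon-oxygen bond breaks; the other members are steps that start from one molecule, taken from two public data sets and computed anew, that share this pattern. For the class it counts which bonds change and which of them share an atom, nothing else in the molecule; no member has more than 10 non-hydrogen atoms.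

The reactant is an open-chain carboxylic acid whose main chain runs over five carbon atoms, with the acid carbon C6 at one end. C6 carries the carbonyl oxygen and the hydroxyl oxygen O8, which has a hydrogen of its own. The third bond of C6 goes to a carbon that bears a methyl group and a hydroxyl group. A methylene group links that carbon to C2. C2 is an alcohol carbon: it bears a hydroxyl group, a methyl group and the hydrogen H2. Along the chain, C2 and C6 stand three bonds apart, with the methylene group and the carbon next to C6 between them. The step starts from this one molecule and ends in two. At the saddle point the reacting atoms C2, H2, O8 and C6 form a ring of four atoms.

The new C2-C6 bond closes a ring of four carbon atoms, and the main product is a cyclobutanone. In it, C6 is the ketone carbon, with C2 as one of its two ring neighbours, and C2 now bears its methyl group and hydroxyl group beside two ring bonds. O8 and H2 now belong to the second product, a water molecule.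

Electronic energies in the gas phase, barriers from the minimum at the reactant end of the path; both levels on geometries from B3LYP-D3(BJ)/def2-SVP. +0.1 kcal/mol: by so much this step's barrier moves from B3LYP-D3(BJ)/def2-SVP, 88.1 kcal/mol, to ωB97M-V/def2-TZVP, 88.2 kcal/mol. The 37 steps of its class computed alike show +2.1 kcal/mol in the median for that change, eight of ten between +0.9 kcal/mol and +3.9 kcal/mol: this step lies under the lower end of that span. For a next step computed alike expect the barrier at ωB97M-V/def2-TZVP within 1.8 kcal/mol of its barrier at B3LYP-D3(BJ)/def2-SVP plus the class's median: eight of ten or more of the counted steps lay inside. With nothing added this step's barriers at B3LYP-D3(BJ)/def2-SVP and at ωB97M-V/def2-TZVP lie 0.1 kcal/mol apart; the sum with the median, 90.2 kcal/mol, is 2.0 kcal/mol off, outside the allowance; for this one step adding the median widens the miss. This step belongs to the 37 steps counted.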